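`C12NC(=C[C@@H](c3ccc(Br)cc3)C=2C(=O)CC(C1)(C)C)[C:2](=O)[O-:8].c1cc(ccc1[CH2:3][Br:5])F`

Two bonds matter in this step, O8-C3 and C3-Br5, and the drawn reaction shows what becomes of each: `C12NC(=C[C@@H](c3ccc(Br)cc3)C=2C(=O)CC(C1)(C)C)[C:2](=O)[O-:8].c1cc(ccc1[CH2:3][Br:5])F>>c1cc(ccc1[CH2:3][O:8][C:2](C1NC2=C([C@H](c3ccc(Br)cc3)C=1)C(CC(C2)(C)C)=O)=O)F.[Br-:5]`. O8-C3 forms and C3-Br5 breaks. The drawing shows an SN2 attack on an alkyl halide by a carboxylate.

Look at the atoms involved. O8 is an oxygen of the carboxylate group and carries the negative charge of the substrate. It is bonded to C2, and C2 stands on the ring carbon next to the ring nitrogen. C3 is a methylene carbon with two hydrogens. It carries Br5 and a benzene ring, and the fluorine stands opposite C3 on that ring. The ketone, the two methyl groups and the bromophenyl ring are drawn unchanged on both sides. In the products, C3 sits on O8 in a neutral ester, and the negative charge is on the bromide ion.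

The fluorobenzyl bromide has C3-Br5 at 1.98 Å at the path's start. How long are O8-C3 and C3-Br5 in the transition structure? The optimised structure has 2.02 Å for O8-C3 and 2.50 Å for C3-Br5 at the transition state. The ester has an O8-C3 separation of 1.45 Å at the path's end.

Distances are one measure of these bonds, and bond orders are another. Here, GFN2-xTB yielded charges and Wiberg bond orders. What do the two reacting bonds carry at the transition state? The computation shows a bond order of 0.30 for O8-C3 in the transition state and a bond order of 0.48 for C3-Br5. O8 also has its bond to C2, the link to the rest of the substrate. What does that bond carry? The same structure has a bond order of 1.39 for C2-O8.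

Which partner gives up charge, and which one receives it? The substrate has given up charge at the saddle point, and the fluorobenzyl bromide has taken up charge at the saddle point.

That leaves the height of the barrier. Here, the scale is gas-phase electronic energy, from the partners' complex, except where stated. A neural network potential named OrbMol v2 gave both geometries and energies. For this step the calculation comes out with a 15.6 kcal/mol barrier. The path was traced from one initial conformer. The potential mimics ωB97M-V/def2-TZVPD.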